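The diene `[CH2:4]=[CH:1]/[CH:7]=[CH:6]\C` carries a methyl group on C6, at one end of its two double bonds, and a methylene end at C4. The double bond between C6 and C7 is drawn cis. Its partner is `[CH2:8]=[CH:2][N+](=O)[O-]` in the nitro member and `[CH2:8]=[CH:2]C=O` in the formyl member. Each partner has a methylene end at C8 and carries its group on C2. The nitro group has a nitrogen with a formal positive charge and an oxygen with a formal negative one, while the formyl group is neutral as drawn. Nothing else differs between the two reactions.

Which bonds change? C4-C8 forms and C6-C2 forms, closing a ring of six atoms. C1-C7 rises to a double bond, while C4-C1, C7-C6 and C8-C2 each drop to a single bond. The varied group therefore sits on an atom that gains a bond, and in the product it stands on C2, next to the methyl-bearing C6.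

What would the exchange of groups be expected to do? The forecaster reasoned that the nitro group would withdraw electrons much more strongly than the formyl group. A stronger pull should place more charge on that group at the transition state, and that charge transfer should stabilise it. The forecaster expected the nitro member to have the lower barrier, and it guessed a size for the gap.

Barriers are counted from the separated molecules; unless something else is named they are given in electronic energy, in the gas phase, at ωB97M-V/def2-TZVP//B3LYP-D3(BJ)/def2-SVP. The members are compared by their exo transition states, and the endo ones are left out. The blind forecast that the nitro member would have the lower barrier holds: the barrier in electronic energy above the separated molecules at ωB97M-V/def2-TZVP//B3LYP-D3(BJ)/def2-SVP in the gas phase for the nitro member, 20.5 kcal/mol, is lower than that for the formyl member, 22.9 kcal/mol. In the calculation, the barrier in electronic energy above the separated molecules at ωB97M-V/def2-TZVP//B3LYP-D3(BJ)/def2-SVP in the gas phase of the nitro member lies 2.4 kcal/mol below that of the formyl member. As to the size of this gap, the blind forecast of 3.0 kcal/mol for the gap by which the nitro member would lie below the other, both barriers taken in electronic energy above the separated molecules at ωB97M-V/def2-TZVP//B3LYP-D3(BJ)/def2-SVP in the gas phase, came out 0.6 kcal/mol too large, which counts as a hit.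

How far has each new bond come at the transition state? The charges are IAO charges and the bond orders are of Wiberg's kind, in the IAO basis, at B3LYP-D3(BJ)/def2-SVP. The bond to ask about is C6-C2, which ends on the carbon bearing the varied group. At the transition state of the nitro member, C6-C2 is less advanced than C4-C8. C4-C8 is further along than C6-C2 at the transition state of the formyl member. For the place of the saddle point on the path, the transition state is early in both members.

What do the two members show at the reacting atoms? The two members are about the same in the share of its change in bond order that C4-C8 has made, the share of its change in bond order that C6-C2 has made, the charge on C4, the charge on C6 and the charge on C8, all at the transition state. That leaves C2, the atom that carries the varied group. The charge on C2 at the transition state of the formyl member, -0.21 e, is more negative than that at the transition state of the nitro member, -0.14 e.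

Where does the step end? Each product is a six-membered ring with one double bond in it, between C7 and C1. The reaction energy in electronic energy between the separate, relaxed molecules of the two sides at ωB97M-V/def2-TZVP//B3LYP-D3(BJ)/def2-SVP in the gas phase for the nitro member, -50.8 kcal/mol, is lower than that for the formyl member, -44.1 kcal/mol.

How do the two barriers stand at the level that supplied the geometries? The barrier in electronic energy above the separated molecules at B3LYP-D3(BJ)/def2-SVP in the gas phase for the nitro member, 12.0 kcal/mol, is lower than that for the formyl member, 14.5 kcal/mol.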